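Which bonds are made and broken in `[BH3-:9][NH3+:6].Clc1ccc(C[CH:4]=[O:5])cc1>>[BH2:9][NH2:6].Clc1ccc(C[CH2:4][OH:5])cc1`, and how high is the barrier of this step?

H6-O5 and H9-C4 form, while H6-N6 and B9-H9 break. The left side holds two partners. The first, `[BH3-:9][NH3+:6]`, is ammonia borane: N6 carries three hydrogens, H6 among them, B9 carries three hydrogens, H9 among them, and a single bond joins B9 to N6. As drawn, N6 bears a formal positive charge and B9 a formal negative one. The second, `[O:5]=[CH:4]Cc1ccc(Cl)cc1`, is an aldehyde: C4 carries one hydrogen, holds a double bond to O5 and is joined to a methylene group. That methylene group stands on a six-membered ring of carbon atoms, with a chlorine atom para to it. Each end of the carbonyl group receives one hydrogen from the adduct: H9 passes from boron to carbon, and H6 passes from nitrogen to oxygen. C4-O5 drops to a single bond. The right side holds `[BH2:9][NH2:6]` and `OCCc1ccc(Cl)cc1`, and the aldehyde has become a primary alcohol. B9-N6 is drawn as a single bond on both sides. How high is the pass between these two sides?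

No structure was relaxed in a solvent: each number there rests on single points at the gas-phase geometries and is set against the gas phase; energies are electronic, at B3LYP-D3(BJ)/def2-SVP, the barrier counted from the complex of the two partners; 0.5 kcal/mol or less counts as about the same. For this step the calculation finds a barrier of 9.1 kcal/mol in the gas phase. In the adduct as drawn, H6 stands on N6 and H9 stands on B9. Acetonitrile raises the barrier by 4.5 kcal/mol in the conductor-like model and raises it by 6.1 kcal/mol in SMD. In the alcohol as drawn, O5 carries the former H6, and C4 carries the former H9 beside the hydrogen it had in the aldehyde. Toluene raises the barrier by 2.4 kcal/mol in the conductor-like model and raises it by 2.8 kcal/mol in SMD. The six-membered ring and its chlorine atom stand unchanged on both sides of the equation. In the conductor-like model the barrier comes out 2.1 kcal/mol higher in acetonitrile than in toluene. B9 and N6 each end with two hydrogens on the product side. By charge is meant the IAO charge. The named atoms are the two hydrogens H6 and H9, N6 and B9 of the adduct, and C4 and O5 of the carbonyl group; at them H6-O5 and H9-C4 form, H6-N6 and B9-H9 break, and C4-O5 drops to a single bond. At the transition state the named atoms bear 0.12 e less charge, signs aside, than at the reactant end of the path. In every 100 steps computed alike whose named atoms bear over 0.10 e less charge, signs aside, at the transition state, acetonitrile in the conductor-like model lowers the barrier in 31, raises it in 33 and leaves it about the same in 36: this step belongs to the 33 with the higher barrier; in SMD acetonitrile raises this step's barrier.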